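Student: If I quote a barrier for this methoxy shift, how does the number depend on the level I name with it?

Tutor: Let us start with the step itself, read from the structures. The reactant is `C[O:5][N:7](C)[C:8](C)=[C:9]=O`. N7 carries a methyl group and a methoxy group, whose oxygen is O5. N7 is also bonded to C8, which bears a methyl group of its own. C8 is joined by a double bond to C9, and C9 is the carbon of the ketene carbonyl. The product is `C[O:5][C:9](=O)/[C:8](C)=[N:7]/C`. Here O5 sits on C9, so a methyl ester has appeared, and N7 keeps only its methyl group.

Which bonds have to change for that? O5-C9 forms and N7-O5 breaks. C8-C9 drops to a single bond, and N7-C8 rises to a double bond. At the saddle point the reacting atoms O5, N7, C8 and C9 form a ring of four atoms.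

Now to your question, for which we need a convention. The saddle point and the minima on both sides were optimised at B3LYP-D3(BJ)/def2-SVP, and every other level named below is a single point on those geometries. For the energies, barriers are counted from the minimum at the reactant end of the path; unless something else is named they are given in electronic energy, in the gas phase, at B3LYP-D3(BJ)/def2-SVP.

What is open, then? What does the dispersion term do to the barrier? What does going to each of the two other levels do to it? And how high is the barrier at each level in the end?

We begin with the dispersion term: at B3LYP-D3(BJ)/def2-SVP, in electronic energy, the D3(BJ) dispersion term moves the barrier, counted from the minimum at the reactant end of the path, by 0.2 kcal/mol, which counts as about the same. Next comes a level that differs in both its parts: in electronic energy in the gas phase, the change from B3LYP-D3(BJ)/def2-SVP to M06-2X/def2-TZVP//B3LYP-D3(BJ)/def2-SVP raises the barrier, counted from the minimum at the reactant end of the path, by 9.7 kcal/mol. For the remaining level, in electronic energy in the gas phase, the change from B3LYP-D3(BJ)/def2-SVP to ωB97M-V/def2-TZVP//B3LYP-D3(BJ)/def2-SVP raises the barrier, counted from the minimum at the reactant end of the path, by 5.5 kcal/mol.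

With the shifts told, here are the barriers in the same order of levels. Leaving out the dispersion term, the calculation gives a barrier in electronic energy above the minimum at the reactant end of the path at B3LYP/def2-SVP//B3LYP-D3(BJ)/def2-SVP in the gas phase that comes to 27.6 kcal/mol. The second single point yields a barrier in electronic energy above the minimum at the reactant end of the path at M06-2X/def2-TZVP//B3LYP-D3(BJ)/def2-SVP in the gas phase that comes to 37.2 kcal/mol. The third single point has a barrier in electronic energy above the minimum at the reactant end of the path at ωB97M-V/def2-TZVP//B3LYP-D3(BJ)/def2-SVP in the gas phase that comes to 33.0 kcal/mol.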